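`C[N+:6](=[CH2:7])[C-:3](C(=O)CC#N)[C:4](CC#N)=[O:2]`

Which bonds have to be made and broken at C7, O2, C4, C3 and N6 in `C[N+:6](=[CH2:7])[C-:3](C(=O)CC#N)[C:4](CC#N)=[O:2]>>C[N:6]1[CH2:7][O:2][C:4](CC#N)=[C:3]1C(=O)CC#N`?

The step drawn here, read from left to right, is a ring closure of an acyl azomethine ylide to a 4-oxazoline.

What is new on the product side? One bond: C7-O2 forms.

What is lost? The drawing marks no bond as broken outright. Three bonds change their drawn order instead. N6-C7 drops to a single bond. C4-O2 drops to a single bond. C3-C4 rises to a double bond.

What is the molecule on the left? It is an open chain with two formal charges, positive on N6 and negative on C3, and these two atoms are bonded to each other. The molecule as a whole is neutral.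

What sits at the reacting atoms? N6 bears a methyl group, and C7 is a methylene end with two hydrogens. C3 bears two cyanoacetyl groups. The carbonyl carbon of one of them is C4, which carries O2 and a cyanomethyl group.

What is the molecule on the right? It is a neutral five-membered ring with no formal charges.

How are its atoms joined? The ring runs through N6, C7, O2, C4 and C3. N6 is bonded to three carbons, and O2 is bonded to two.

Reaction energies are differences between the reactant and the product, each at its lowest located minimum; the energies are electronic, in the gas phase; one set of geometries, optimised at B3LYP-D3(BJ)/def2-SVP, serves both levels. This step's reaction energy is -9.7 kcal/mol at M06-2X/def2-TZVP and -10.8 kcal/mol at ωB97M-V/def2-TZVP, a shift of -1.1 kcal/mol. For this class (55 counted steps), the shift has a median of -1.2 kcal/mol, eight of ten from -1.5 kcal/mol to -0.7 kcal/mol; this step, one of those counted, lies inside that span. On a further step of the class, the estimate of the reaction energy at ωB97M-V/def2-TZVP is the value at M06-2X/def2-TZVP less 1.2 kcal/mol, give or take 0.5 kcal/mol, as far as that span reaches from the median; the margin tells how well the one level can stand in for the other in this class, not how accurate either is. Worked on this step, -9.7 kcal/mol less 1.2 kcal/mol makes -10.9 kcal/mol, where ωB97M-V/def2-TZVP gives -10.8 kcal/mol; the two values lie 0.1 kcal/mol apart, inside the margin; the rule aside, 1.1 kcal/mol separates the value at M06-2X/def2-TZVP from the value at ωB97M-V/def2-TZVP.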